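`C[N-:3][N+:6]#[C:9]C(F)(F)F.Fc1cc(F)cc([C:5]#[N:1])c1`

Which bonds have to be made here, and which have to break: C9-N1, N3-C5, N6-N3, C9-N6, N1-C5? Read them off the reaction as drawn: `C[N-:3][N+:6]#[C:9]C(F)(F)F.Fc1cc(F)cc([C:5]#[N:1])c1>>C[n:3]1[n:6][c:9](C(F)(F)F)[n:1][c:5]1-c1cc(F)cc(F)c1`. As drawn, from left to right, this step is a 1,3-dipolar cycloaddition of a nitrile imine to a nitrile.

Take the left-hand molecule, `C[N-:3][N+:6]#[C:9]C(F)(F)F`. What is it made of? Its reacting part is a chain of three atoms, N3, N6 and C9. N3 carries a methyl group and the formal negative charge. N6 carries the formal positive charge and is joined to N3 by a single bond and to C9 by a triple bond. C9 carries the trifluoromethyl group. Now the partner, `[N:1]#[C:5]c1cc(F)cc(F)c1`. Its reacting part is the cyano group, with C5 triple-bonded to N1. C5 stands on a benzene ring with two fluorine atoms, each meta to the cyano group, and N1 has no other neighbour.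

What has to be made? Two new bonds. C9-N1 forms, joining the carbon that bears the trifluoromethyl group to the cyano nitrogen. N3-C5 forms, joining the methyl-bearing nitrogen to the cyano carbon. Does any bond break? As drawn, none does. C9-N6 and N1-C5 are triple bonds on the left of the arrow; on the right they, and N6-N3, stand as bonds of the ring. In the calculation, the five reacting atoms N3, N6, C9, N1 and C5 form a ring at the saddle point.

What is new in the product, `C[n:3]1[n:6][c:9](C(F)(F)F)[n:1][c:5]1-c1cc(F)cc(F)c1`? It has a five-membered ring of three nitrogen and two carbon atoms, and the formal charges are gone. N3 bears the methyl group, C9 the trifluoromethyl group and C5 the difluorophenyl ring, while N6 and N1 are bare ring nitrogens.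

Both barriers are electronic energies in the gas phase, counted from the separated molecules, on geometries from B3LYP-D3(BJ)/def2-SVP. From B3LYP-D3(BJ)/def2-SVP to B3LYP-D3(BJ)/def2-TZVP this step's barrier goes from 4.0 kcal/mol to 8.0 kcal/mol: by +4.0 kcal/mol. The class's own record, 32 steps computed alike: a median move of +3.3 kcal/mol, eight of ten from +2.6 kcal/mol to +4.2 kcal/mol: this step lies inside that span. In eight of ten or more of these steps the class's median, added to the barrier at B3LYP-D3(BJ)/def2-SVP, gave the barrier at B3LYP-D3(BJ)/def2-TZVP to within 0.9 kcal/mol: on a next step of the class computed alike allow for that much. On this step itself 4.0 kcal/mol with the median added gives 7.3 kcal/mol, 0.7 kcal/mol from the 8.0 kcal/mol at B3LYP-D3(BJ)/def2-TZVP: within that allowance; without the median added the miss is 4.0 kcal/mol; this step is itself among the 32 steps counted.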